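`C[N+:6]([C-:4](c1ccccc1F)[CH:8]=[CH2:3])=[CH2:2]>>C[N:6]1[C:4](c2ccccc2F)=[CH:8][CH2:3][CH2:2]1`

`CC(C)(C)[C-:4]([CH:8]=[CH2:3])[N+:6](C)=[CH2:2]>>CC(C)(C)[C:4]1=[CH:8][CH2:3][CH2:2][N:6]1C`

The two reactions shown share their class: either one, taken from left to right as drawn, is a 1,5-electrocyclisation of a C-vinyl azomethine ylide.

The 2-fluorophenyl member and the tert-butyl member share one frame: the chain C2, N6, C4, C8, C3, with a methyl group on N6. On the left-hand side of each stands an open-chain molecule. N6 carries a positive formal charge and a double bond to the methylene end C2. C4, next to it, carries a negative formal charge and a vinyl group, in which C8 is double-bonded to the methylene end C3. On the right-hand side of each stands a neutral five-membered ring of N6, C2, C3, C8 and C4. The new bond is C2-C3, and it closes the ring. No bond between labelled atoms is gone outright. N6-C2 drops to a single bond, and so does C8-C3, while C4-C8 rises to a double bond. The one group that changes is the substituent on C4: a 2-fluorophenyl ring in the 2-fluorophenyl member, a tert-butyl group in the tert-butyl member. On both sides it sits directly on C4, an atom whose bonds change, and on neither C2 nor C3, the two atoms of the new bond.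

Which member has the lower, that is the more negative, reaction energy is said only for differences above 1.0 kcal/mol; the four reaction energies are electronic energies, computed for the gas phase; either member's reaction energy is a difference between the reactant and the product, each at its lowest located minimum: right-hand side less left-hand side; reactants and products keep the structures optimised at B3LYP-D3(BJ)/def2-SVP, at whichever level their energy is computed.

For the reaction energy at B3LYP-D3(BJ)/def2-SVP the calculation returns -36.6 kcal/mol for the 2-fluorophenyl member and -46.7 kcal/mol for the tert-butyl member; the difference comes to 10.1 kcal/mol, and the lower value belongs to the tert-butyl member.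

Taken at B3LYP-D3(BJ)/def2-TZVP, the reaction energy is -34.6 kcal/mol in the 2-fluorophenyl member's case and -44.1 kcal/mol in the tert-butyl member's; the two differ by 9.5 kcal/mol, with the tert-butyl member the lower.

Run the tert-butyl member's reaction forwards and the 2-fluorophenyl member's backwards, on paper: the energy of that exchange is the tert-butyl member's reaction energy less the 2-fluorophenyl member's.

The 2-fluorophenyl member's reaction energy shifts by +2.0 kcal/mol between B3LYP-D3(BJ)/def2-SVP and B3LYP-D3(BJ)/def2-TZVP; the tert-butyl member's shifts by +2.6 kcal/mol: the difference goes from -10.1 kcal/mol to -9.5 kcal/mol, a change of 0.6 kcal/mol.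

The count for this class covers 154 pairs built from 112 reactions: signs aside, the median is 2.7 kcal/mol for a reaction energy's shift and 0.4 kcal/mol for a difference's change, and 0.6 kcal/mol bounds the change in eight pairs out of ten; 132 pairs can be ranked at B3LYP-D3(BJ)/def2-SVP, and at B3LYP-D3(BJ)/def2-TZVP the ranking is unchanged in 127, reversed in none and lost, as too close, in 5; this pair was itself counted for the class.

Looking ahead to the next pair of this class, the difference at B3LYP-D3(BJ)/def2-SVP is kept as the estimate at B3LYP-D3(BJ)/def2-TZVP, with 0.6 kcal/mol either way covering eight cases out of ten; of the 132 ranked pairs the ranking survives in 127; for a single reaction energy the median shift is 2.7 kcal/mol: at least twice a difference's 0.4 kcal/mol; the 0.6 kcal/mol reflects how the differences scatter, not how accurate either level is.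

In this pair the difference changes by 0.6 kcal/mol, within the rule's 0.6 kcal/mol; at B3LYP-D3(BJ)/def2-SVP as at B3LYP-D3(BJ)/def2-TZVP, the lower reaction energy belongs to the tert-butyl member.

How often such an estimate holds was counted on some computed cases of the class; for further cases it may hold less often.

On the same geometries the more reliable ωB97M-V/def2-TZVP gives reaction energies of -44.7 kcal/mol for the 2-fluorophenyl member and -54.3 kcal/mol for the tert-butyl member.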